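How far along its path does the saddle point of this step lie, and where does that place stand among the steps of its class?

The groups at the reacting atoms can be read off the labelled reaction: `N#Cc1cc[c:2](-[c:4]2[n:8][o:9][c:5](=O)[o:3]2)cc1>>N#Cc1cc[c:2]([N:8]=[C:4]=[O:3])cc1.O=[C:5]=[O:9]`. The drawn reactant has two rings, a benzene ring of six atoms and a dioxazolone ring of five atoms, joined by one single bond. C4 is the ring carbon of the dioxazolone that carries the benzene ring, through C2, and inside its own ring it is bonded to N8 and to O3. C2 is the benzene carbon at that link; the cyano group stands para to it, and its two ortho neighbours each carry a hydrogen. N8 has just two neighbours, C4 and O9, and bears no substituent. O9 links N8 to C5, and O3 links C5 to C4. C5 is a carbonyl carbon: it carries an unlabelled oxygen outside the ring and stands between the ring oxygens O3 and O9. Hydrogen stands on none of C4, N8, O9, C5 and O3.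

As drawn, from left to right, this step is a loss of carbon dioxide from a dioxazolone to an isocyanate (the Lossen type).

One bond forms and three break. C2-N8 forms, so the benzene ring ends up on nitrogen. C2-C4 breaks, and that takes the benzene ring off the carbon that held it. N8-O9 breaks and C5-O3 breaks, so the dioxazolone ring comes apart into two fragments. Seen from N8, the drawn change replaces O9 by C2 as its partner beside C4. Seen from C4, the change removes C2 and leaves N8 on one side and O3 on the other: C4 becomes the middle carbon of the isocyanate group, and C4-O3 rises to a double bond. Seen from C5, the change removes O3 and leaves O9 and the carbonyl oxygen: O9-C5 rises to a double bond, and C5 becomes the carbon of carbon dioxide, `O=C=O`. The other product is the isocyanate `N#Cc1cc[c:2]([N:8]=[C:4]=[O:3])cc1`. The cyano group stays on its ring carbon throughout, para to C2 on both sides of the arrow.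

At B3LYP-D3(BJ)/def2-SVP in the gas phase: electronic energies, counted from the minimum at the reactant end of the path; a bond's progress is the share made of its change in Wiberg bond order between the path's two ends. The barrier comes to 42.6 kcal/mol, the reaction energy to -47.7 kcal/mol. At the saddle point C2-N8 measures 2.17 Å (bond order 0.15), C2-C4 measures 1.53 Å (bond order 0.85), N8-O9 measures 1.91 Å (bond order 0.36) and C5-O3 measures 2.20 Å (bond order 0.17). There the four forming and breaking bonds have come 45% of their way on the mean; in its class, 206 steps computed alike, the median is 45% and eight of ten lie between 44% and 46%: this step lies at that median. Up to a reaction energy of -46.1 kcal/mol, their median, these steps make up the more downhill half, with saddle points at a median of 45%; the other half at 45%: within a point of each other: in this class the two halves do not part; this step is of the more downhill half. Over 116 classes computed alike the classes' saddle points lie at a median of 27% in the most downhill third of the classes, by their median reaction energies (-107.7 kcal/mol to -31.9 kcal/mol), of 40% in the middle third and of 51% in the third at the uphill end (-6.0 kcal/mol to +37.8 kcal/mol); this step's class, at -46.1 kcal/mol, stands in the first third; for related steps textbooks know this direction, the more downhill the earlier the saddle point, as the Hammond postulate. Within one point of the median of this step's class: there lie eight of ten or more of its steps, and so much a next step of the class has to allow for.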